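Starting from `C[S@:8](=[O:2])[C:4]1([CH:1]2CCC2)CC[CH2:6]1`, which hydrogen does the oxygen pick up when the sulfur group comes off, and how high is the barrier each way?

Let us take it slowly, from the drawing. Both paths begin with this one molecule and differ in the carbon that gives up its hydrogen. C4 is a ring atom of a cyclobutane. It carries S8, which bears a methyl group and the oxygen O2, and it also carries a second four-membered ring as a substituent. Two kinds of hydrogen now present themselves: a methylene hydrogen on the ring that holds C4, and a methine hydrogen on the substituent ring.

Take the methylene hydrogen path, drawn with its labels: `C[S@:8](=[O:2])[C:4]1(C2CCC2)CC[CH2:6]1>>C[S:8][OH:2].C1CC([C:4]2=[CH:6]CC2)C1`. H6 goes from C6, the ring neighbour of C4, to O2. H6-O2 forms, H6-C6 breaks and C4-S8 breaks, S8-O2 drops to a single bond, and C6-C4 rises to a double bond inside the ring, giving `C1=C(C2CCC2)CC1` beside `CSO`.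

Now the methine hydrogen path: `C[S@:8](=[O:2])[C:4]1([CH:1]2CCC2)CCC1>>C[S:8][OH:2].C1C[C:4](=[C:1]2CCC2)C1`. Here H1 goes from C1, the substituent carbon joined to C4, to O2. H1-O2 forms, H1-C1 breaks and C4-S8 breaks again, S8-O2 drops to a single bond, and C1-C4 rises to a double bond that links the two rings, giving `C1CC(=C2CCC2)C1`. The sulfur fragment is again `CSO`.

Three questions stay open. How far has each bond come at the transition state? How high is each barrier? And where do the two transition states part company? One note on terms: by bond order is meant the Wiberg bond order in the IAO basis, by charge the IAO charge, at B3LYP-D3(BJ)/def2-SVP.

The path with H6 passes through a saddle point with lengths of 1.28 Å for H6-O2 and 1.32 Å for H6-C6 and 2.54 Å for C4-S8 at the transition state of the methylene hydrogen path. The path with H1 passes through its own saddle point, with lengths of 1.30 Å for H1-O2 and 1.29 Å for H1-C1 and 2.53 Å for C4-S8 at the transition state of the methine hydrogen path.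

That brings us to the heights of these two saddle points. What follows is electronic energy at ωB97M-V/def2-TZVP on geometries from B3LYP-D3(BJ)/def2-SVP in the gas phase, with each barrier counted from the reactant at its lowest located minimum, wherever nothing else is named. The barrier in electronic energy above the reactant at its lowest located minimum at ωB97M-V/def2-TZVP//B3LYP-D3(BJ)/def2-SVP in the gas phase on the methine hydrogen path, 39.8 kcal/mol, and that on the methylene hydrogen path, 39.5 kcal/mol, are about the same. Set side by side, the barrier in electronic energy above the reactant at its lowest located minimum at ωB97M-V/def2-TZVP//B3LYP-D3(BJ)/def2-SVP in the gas phase of the methylene hydrogen path and that of the methine hydrogen path lie 0.3 kcal/mol apart, which counts as about the same. For the verdict, then, the methylene hydrogen path and the methine hydrogen path lie too close to name a winner.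

Now to the transition states themselves, one question at a time. Where on each path does the saddle point stand? The transition state is central in both paths. How does the moving hydrogen stand between carbon and oxygen? H6-C6 and H6-O2 are about equally far along at the transition state of the methylene hydrogen path, and H1-C1 and H1-O2 are about equally far along at the transition state of the methine hydrogen path. Look next at the sulfur end: the two paths are about the same in the C4-S8 distance, the charge on C4, the charge on S8 and the charge on O2, all at the transition state.

Then comes the carbon that gives up the hydrogen, where the two paths part. On the H6 side we find a charge of 0.23 e on H6 at the transition state of the methylene hydrogen path beside a charge of -0.29 e on C6. On the H1 side we find a charge of 0.23 e on H1 at the transition state of the methine hydrogen path beside a charge of -0.14 e on C1.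

And the two sides of the reaction as a whole? The reaction energy in electronic energy between the separate, relaxed molecules of the two sides at ωB97M-V/def2-TZVP//B3LYP-D3(BJ)/def2-SVP in the gas phase on the methylene hydrogen path, 23.7 kcal/mol, is higher than that on the methine hydrogen path, 22.4 kcal/mol. A second pair of barriers comes last: the barrier in electronic energy above the reactant at its lowest located minimum at B3LYP-D3(BJ)/def2-SVP in the gas phase on the methine hydrogen path, 26.4 kcal/mol, and that on the methylene hydrogen path, 26.3 kcal/mol, are about the same.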